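Question: which bonds are made and which are lost between the labelled atoms in `c1coc([C:5]([CH:4]=[CH2:6])=[O:2])c1.C1[CH:9]=[CH:1]1>>c1coc([C:5]2=[CH:4][CH2:6][C@H:9]3C[C@H:1]3[O:2]2)c1`?

The step drawn here, read from left to right, is a hetero-Diels-Alder reaction of a heterodiene with an alkene.

Answer: C6-C9 and O2-C1 are the two new bonds that have to be made. C5-O2 drops to a single bond, C6-C4 drops to a single bond and C9-C1 drops to a single bond, while C4-C5 rises to a double bond. On the left stands the heterodiene `[CH2:6]=[CH:4][C:5](=[O:2])c1ccco1`, a ketone. O2 is its carbonyl oxygen on C5, and C5 carries a vinyl group, made up of C4 and C6, and a furan ring, attached through the ring carbon next to the furan oxygen. C4 bears one hydrogen, and C6 is a methylene end. The alkene is `[CH:1]1=[CH:9]C1`, cyclopropene: C9 and C1 each bear one hydrogen, and a methylene group closes the three-membered ring. On the right stands the bicyclic `[CH:4]1=[C:5](c2ccco2)[O:2][C@@H:1]2C[C@@H:9]2[CH2:6]1`. Its six-membered ring runs through O2, C5, C4, C6, C9 and C1, and it shares C9-C1 with the three-membered ring. In this ring O2 links C5 to C1, C5 bears the furan ring, and C6 is a methylene group between C4 and C9.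

Reaction energies are differences between the separate, relaxed molecules of the two sides; the comparison is of electronic energies in the gas phase; the two levels differ in how the energy is computed, not in the structures: the geometries are those of B3LYP-D3(BJ)/def2-SVP. At B3LYP-D3(BJ)/def2-SVP this step's reaction energy is -55.4 kcal/mol; at B3LYP-D3(BJ)/def2-TZVP it is -48.6 kcal/mol, a shift of +6.8 kcal/mol. Over 174 counted steps of this class, shifts run from +6.6 kcal/mol to +7.9 kcal/mol in eight cases of ten, with a median of +7.1 kcal/mol; this step, one of those counted, lies inside that span. Given a further step of the class, the class's rule gives that step's reaction energy at B3LYP-D3(BJ)/def2-TZVP as the one at B3LYP-D3(BJ)/def2-SVP plus 7.1 kcal/mol, give or take 0.8 kcal/mol, that span's farthest reach from its median; that margin is on the change of level alone. For this step the rule yields -55.4 kcal/mol plus 7.1 kcal/mol, that is -48.3 kcal/mol, against -48.6 kcal/mol at B3LYP-D3(BJ)/def2-TZVP; the two values lie 0.3 kcal/mol apart, inside the margin.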